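Bonds to make across `C[C:2]#[N+:1][CH2-:6].C[C:7]#[C:8]C1OCCO1>>C[C:2]1=[N:1][CH2:6][C:7](C)=[C:8]1C1OCCO1`: C2-C8 and C6-C7, with nothing marked as breaking in the drawing. C2 and C6 are the two ends of `[CH2-:6][N+:1]#[C:2]C`, with N1 between them. C7 and C8 are the two carbons of the triple bond in the partner, and C8-C7 goes from triple to double as drawn, as does N1-C2. The two new bonds close a ring through N1.

The one change to keep in mind sits on C8. In `C[C:7]#[C:8]C1OCCO1` that carbon carries the 1,3-dioxolan-2-yl group; in `C[C:7]#[C:8]Cc1ccccc1` it carries the benzyl group. C7 keeps its methyl group in both, and the other partner is identical. C8 gains a bond in this step, and the varied group stands directly on it: no spacer between the change and a reacting atom.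

Questions for myself. What does swapping this group do to the barrier? Does C2-C8, the bond at the changed carbon, stand any differently against C6-C7? What charge sits on C8 and on its neighbour C7 at the saddle point? And where does each reaction end up?

Barrier question now. What follows is electronic energy at ωB97M-V/def2-TZVP on geometries from B3LYP-D3(BJ)/def2-SVP in the gas phase wherever nothing else is named, with each barrier counted from the complex of the two partners. In the calculation, from the benzyl member to the 1,3-dioxolan-2-yl member the barrier in electronic energy above the complex of the two partners at ωB97M-V/def2-TZVP//B3LYP-D3(BJ)/def2-SVP in the gas phase goes down by 3.6 kcal/mol, from 14.5 kcal/mol to 10.9 kcal/mol.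

On to the saddle points. The charges are IAO charges and the bond orders are of Wiberg's kind, in the IAO basis, at B3LYP-D3(BJ)/def2-SVP. How do the two forming bonds stand against each other in each member? C6-C7 and C2-C8 are about equally far along at the transition state of the benzyl member, and at the transition state of the 1,3-dioxolan-2-yl member, C6-C7 and C2-C8 are about equally far along. Across the pair, the two members are about the same in the mean share of their change in bond order that the two forming bonds have made, the charge on C2, the charge on C6 and the synchronicity, all at the transition state. Position along the path, for the record: the transition state is early in both members.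

What remains is the changed carbon itself. Here the charge on C8 at the transition state of the 1,3-dioxolan-2-yl member, -0.13 e, is more negative than that at the transition state of the benzyl member, -0.09 e. Across the triple bond, the calculation has a charge of -0.08 e on C7 at the transition state of the benzyl member, beside a charge of -0.06 e on C7 at the transition state of the 1,3-dioxolan-2-yl member.

Now the far end of the path. Comparing the two products, `CC1=NCC(C)=C1C1OCCO1` and `CC1=NCC(C)=C1Cc1ccccc1`, the reaction energy in electronic energy between the minima at the two ends of the path at ωB97M-V/def2-TZVP//B3LYP-D3(BJ)/def2-SVP in the gas phase for the 1,3-dioxolan-2-yl member, -93.7 kcal/mol, is lower than that for the benzyl member, -90.6 kcal/mol.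

One more pair of barriers to keep in view, for comparing against the pair above. For the benzyl case the calculation has a barrier for the benzyl member of 13.1 kcal/mol in electronic energy above the complex of the two partners at B3LYP-D3(BJ)/def2-SVP in the gas phase. Beside it stands a barrier for the 1,3-dioxolan-2-yl member of 10.0 kcal/mol in electronic energy above the complex of the two partners at B3LYP-D3(BJ)/def2-SVP in the gas phase.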